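How do these two molecules join, bond by bond, and how high is the barrier of the step?

Look at what sits on each reacting atom in the step as drawn: `C/[N+:1]([CH2-:6])=[CH:8]\C#N.CCO[C:3]#[CH:7]>>CCO[C:3]1=[CH:7][C@H:8](C#N)[N:1](C)[CH2:6]1`. The step drawn here, read from left to right, is a 1,3-dipolar cycloaddition of an azomethine ylide to an alkyne.

Take the ylide, `C/[N+:1]([CH2-:6])=[CH:8]\C#N`, along its three reacting atoms: C6, N1 and C8. C6 is a methylene end with two hydrogens and a formal negative charge. N1, in the middle, bears a methyl group and a formal positive charge, and it is double-bonded to C8. C8 bears one hydrogen and a cyano group. The two ends of the ylide therefore carry different groups: C6 has hydrogens alone, and C8 has the cyano group.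

The alkyne, `CCO[C:3]#[CH:7]`, has its triple bond between C3 and C7. C3 bears an ethoxy group, attached through its oxygen, and C7 bears one hydrogen.

Now the changes. Two bonds form, each joining one molecule to the other. C8-C7 forms between the cyano-bearing end of the ylide and the hydrogen-bearing end of the alkyne. C6-C3 forms between the methylene end of the ylide and the ethoxy-bearing end of the alkyne. C7-C3 drops to a double bond.

The product, `CCO[C:3]1=[CH:7][C@H:8](C#N)[N:1](C)[CH2:6]1`, holds a new five-membered ring with one nitrogen in it. N1 now bears its methyl group and no formal charge, with single bonds to C6 and C8. C3 bears the ethoxy group and C7 its hydrogen, and these two carbons share the double bond of the ring. C8, with its hydrogen and cyano group, is a stereocentre as drawn.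

Gas phase, electronic energies, barriers from the complex of the two partners; the geometries come from B3LYP-D3(BJ)/def2-SVP. At B3LYP-D3(BJ)/def2-SVP the saddle point lies 0.2 kcal/mol below the separated molecules and above the complex to which they first bind, 6.2 kcal/mol below them: the barriers here count from that complex. The depth of the complex is no sharp number here: in a double-zeta basis close partners borrow each other's basis functions, and that lowers both the complex and the transition state by a few kcal/mol against the separated molecules. Between B3LYP-D3(BJ)/def2-SVP and B3LYP-D3(BJ)/def2-TZVP this step's barrier moves by +0.8 kcal/mol: from 6.0 kcal/mol to 6.8 kcal/mol. Of its class 137 steps are computed alike: for them that move has a median of +0.9 kcal/mol, and eight of ten lie between +0.2 kcal/mol and +1.4 kcal/mol: this step lies inside that span. A next step of this class computed alike: its barrier at B3LYP-D3(BJ)/def2-SVP plus the class's median, give or take 0.7 kcal/mol, is what to expect at B3LYP-D3(BJ)/def2-TZVP: it held in eight of ten or more of these steps. On this step itself 6.0 kcal/mol with the median added gives 6.9 kcal/mol, 0.1 kcal/mol from the 6.8 kcal/mol at B3LYP-D3(BJ)/def2-TZVP: within that allowance; taken as it is, the barrier at B3LYP-D3(BJ)/def2-SVP misses that at B3LYP-D3(BJ)/def2-TZVP by 0.8 kcal/mol; this step is itself among the 137 steps counted.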